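The question: for the step `CC(=O)c1ccc([CH2:3][CH2:4][S@:1](C)=[O:9])cc1>>CC(=O)c1ccc([CH:3]=[CH2:4])cc1.C[S:1][OH:9]`, which bonds change, how high is the barrier, and what does the transition state look like?

The forecaster pictured one cyclic event on seeing the structures. O9 would take H3 from C3, and C4-S1 would break in the same event. As drawn, from left to right, this step is a sulfoxide syn elimination.

Read off the drawing, C3 carries H3 and the ring, and the acetyl group stands para to C3 on that ring. C4 links C3 to S1, and S1 bears a methyl group and O9. In the reactant, C3 and C4 are both saturated carbons, and S1 is drawn with a defined configuration. H3-O9 forms, H3-C3 and C4-S1 break, S1-O9 drops to a single bond, and C3-C4 rises to a double bond. The right side therefore holds two molecules: one with the new double bond and the ring, one with S1, O9 and H3.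

The forecaster reasoned that the ketone on the ring would make H3 more acidic. It reasoned that the new double bond would be conjugated with the ring. The forecaster concluded that this conjugation should ease the barrier somewhat. The barrier was expected to sit a little below that of a plain dialkyl sulfoxide. The forecaster expected a fairly balanced transition state near the middle of the path. C4-S1 should stretch well beyond its resting value. H3-O9 should lie between a full bond and a nonbonded contact.

Start with the mode that carries the system over the saddle point. The calculation locates that point with a single imaginary frequency of 1291i cm-1. Within that mode, of the stretching of the three forming and breaking bonds in the imaginary mode, H3-O9 makes up 50%, and of the stretching of the three forming and breaking bonds in the imaginary mode, H3-C3 makes up 50%. Of the stretching of the three forming and breaking bonds in the imaginary mode, C4-S1 makes up 0%.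

Now the lengths along the hydrogen's route. The carbon end shows H3-C3 measuring 1.10 Å at the reactant end of the path and H3-C3 measuring 1.37 Å at the transition state. The oxygen end shows H3-O9 measuring 0.97 Å at the product end of the path and H3-O9 measuring 1.26 Å at the transition state. The forecast of 1.35 Å for H3-O9 is 0.09 Å longer than the calculated value and counts as a hit. The sulfur side of the step comes next, and there the optimised structure shows C4-S1 measuring 1.87 Å at the reactant end of the path and C4-S1 measuring 2.28 Å at the transition state. The forecast of 2.25 Å for C4-S1 is 0.03 Å shorter than the calculated value and counts as a hit.

How much energy does it take to reach this structure? On the energies, unless the sentence names something else, read every energy as electronic energy at ωB97M-V/def2-TZVP on geometries from B3LYP-D3(BJ)/def2-SVP in the gas phase and every barrier as measured from the reactant at its lowest located minimum. Comparing the two sides of the step, the calculation arrives at a reaction energy of 18.3 kcal/mol between the separate, relaxed molecules of the two sides, in electronic energy at ωB97M-V/def2-TZVP//B3LYP-D3(BJ)/def2-SVP in the gas phase. Turning to the climb itself, keeping the structures of the saddle point and of the minima on both sides as B3LYP-D3(BJ)/def2-SVP gave them, the barrier in electronic energy above the reactant at its lowest located minimum in the gas phase is 22.8 kcal/mol at B3LYP-D3(BJ)/def2-SVP, 28.0 kcal/mol at M06-2X/6-311+G(d,p), 29.4 kcal/mol at M06-2X/6-31G(d), 29.0 kcal/mol at ωB97X-D/6-311+G(d,p) and 33.7 kcal/mol at ωB97M-V/def2-TZVP. The blind forecast of 27.0 kcal/mol for the barrier in electronic energy above the reactant at its lowest located minimum at ωB97M-V/def2-TZVP//B3LYP-D3(BJ)/def2-SVP in the gas phase lies 6.7 kcal/mol under the calculated value.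

How far has each bond come at the saddle point? For this question, the charges are IAO charges and the bond orders are of Wiberg's kind, in the IAO basis, at B3LYP-D3(BJ)/def2-SVP. The optimised saddle point has H3-O9 with a bond order of 0.44 at the transition state, H3-C3 with a bond order of 0.43 and C4-S1 with a bond order of 0.51. Beside these stands C3-C4 with a bond order of 1.30. The bond order of H3-C3 at the transition state, 0.43, is smaller than that of C4-S1, 0.51.

The charges on the reacting atoms can be read in pairs, reactant end beside saddle point. On the sulfur the pair is 1.02 e on S1 at the reactant end of the path beside 0.70 e on S1 at the transition state. On the oxygen the pair is -0.88 e on O9 at the reactant end of the path beside -0.69 e on O9 at the transition state. On the hydrogen in transit the pair is 0.16 e on H3 at the reactant end of the path beside 0.24 e on H3 at the transition state. At the methylene carbon attached to sulfur the pair is -0.37 e on C4 at the reactant end of the path beside -0.27 e on C4 at the transition state.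

In terms of progress, H3-O9 has made 52% of its change in bond order, and H3-C3 has made 54% of its change in bond order. C4-S1 has made 40% of its change in bond order. The two bonds to the moving hydrogen can be set side by side as well. At the transition state, H3-C3 and H3-O9 are about equally far along, and along the path H3-C3 and H3-O9 change together. Along the path the bonds change in one stage. The three forming and breaking bonds have made 49% of their change in bond order on average at the transition state. The blind forecast that the transition state would be central holds: the transition state is central.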